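In the reaction `C1COC([C:1]#[N+:3][S-:2])O1.CC(C)(C)[C:4]#[CH:6]>>CC(C)(C)[c:4]1[c:1](C2OCCO2)[n:3][s:2][cH:6]1`, C1 of the nitrile sulfide carries a dioxolane ring, attached through the ring carbon that stands between the two oxygens. C1 is drawn triply bonded to N3, and N3 is bonded to S2; the drawing puts a formal plus charge on N3 and a formal minus charge on S2. The ends of this three-atom chain are C1 and S2, and these are the two atoms of the nitrile sulfide that take up new bonds. The partner is a terminal alkyne: C4 bears the tert-butyl group, and C6 bears a single hydrogen. Each end of the chain can meet either end of the alkyne, so two orientations are open: the carbon with the tert-butyl group can end up on C1 or on S2. The product as drawn has it on C1. C1-C4 forms, joining the carbon with the dioxolane ring to the carbon with the tert-butyl group, and S2-C6 forms, joining sulfur to the carbon that keeps its hydrogen. These two new bonds close a ring through C1, N3, S2, C6 and C4, and the two substituents stand on neighbouring ring atoms. The bond between nitrogen and sulfur remains, and no bond breaks outright. The product is an isothiazole, a five-membered ring of sulfur, nitrogen and three carbons, and the dioxolane ring stays intact as a substituent on it. How high is the saddle point that joins the two partners?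

Energies are electronic, at B3LYP-D3(BJ)/def2-SVP; the barrier is counted from the complex of the two partners; each number in a solvent rests on single points at the gas-phase geometries and is set against the gas phase; 0.5 kcal/mol or less counts as about the same. The calculation finds a barrier of 16.6 kcal/mol in the gas phase for this cycloaddition. The conductor-like model raises the barrier by 1.0 kcal/mol in acetonitrile and raises it by 0.4 kcal/mol in toluene: the second counts as about the same as in the gas phase. SMD raises the barrier by 1.0 kcal/mol in acetonitrile and raises it by 0.8 kcal/mol in toluene. The conductor-like model and SMD lie within 0.5 kcal/mol of each other in the barrier, for each solvent. The charges are IAO charges. The labelled atoms are, as drawn, C1, N3 and S2 of the nitrile sulfide and C4 and C6 of the alkyne; C1-C4 and S2-C6 form at them, and C1-N3 and C4-C6, triple bonds in the reactants, become ring bonds of the product. At the transition state the labelled atoms bear about as much charge, signs aside, as at the reactant end of the path. In every 100 steps computed alike whose labelled atoms bear about as much charge, signs aside, at the transition state, acetonitrile in the conductor-like model lowers the barrier in 48, raises it in 17 and leaves it about the same in 35: this step belongs to the 17 with the higher barrier; in SMD acetonitrile raises this step's barrier.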